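Look first at what sits on the reacting atoms. In the azide `Clc1cccc([N:7]=[N+:1]=[N-:9])c1` the chlorophenyl ring hangs on N7, N1 is the central nitrogen, and N9 is the terminal nitrogen with no group on it. In the alkene `CO/[CH:2]=[CH:3]/C#N` C2 carries the methoxy group and C3 carries the cyano group. The two ends of the azide differ, and so do the two ends of the alkene. The pair can therefore meet in two ways.

One way is drawn as `Clc1cccc([N:7]=[N+:1]=[N-:9])c1.CO/[CH:2]=[CH:3]/C#N>>CO[C@@H:2]1[N:7](c2cccc(Cl)c2)[N:1]=[N:9][C@H:3]1C#N`. Here N7-C2 and N9-C3 form, which puts the aryl-bearing nitrogen on the methoxy carbon and the terminal nitrogen on the cyano carbon, and the product is `CO[C@H]1[C@H](C#N)N=NN1c1cccc(Cl)c1`. This is the path called cyano-bearing carbon at terminal nitrogen. The other way is drawn as `Clc1cccc([N:7]=[N+:1]=[N-:9])c1.CO/[CH:2]=[CH:3]/C#N>>CO[C@@H:2]1[N:9]=[N:1][N:7](c2cccc(Cl)c2)[C@H:3]1C#N`. Here N7-C3 and N9-C2 form, and the product is `CO[C@@H:2]1[N:9]=[N:1][N:7](c2cccc(Cl)c2)[C@H:3]1C#N`, on the path called cyano-bearing carbon at substituted nitrogen. Either way two bonds form, a ring of five atoms closes, C2-C3 drops to a single bond and N7-N1 drops to a single bond. The two products hold the same atoms and differ in which carbon sits next to the aryl-bearing nitrogen.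

From the structures alone the forecaster reasoned that the methoxy group would push electron density into the alkene and the cyano group would draw it away. It mistook N9 for the nucleophilic end of the azide and N7 for the electrophilic end, when in an azide the substituted nitrogen is the nucleophilic end and the terminal nitrogen the electrophilic one. The forecaster argued that N9 on C3 and N7 on C2 would let the methoxy and cyano groups pull in the same direction. The opposite pairing would be mismatched at both ends. The forecaster expected that the cyano-bearing carbon at terminal nitrogen path would have the lower barrier, and it guessed a figure for the gap between the two.

Unless something else is named, an energy here is an electronic energy at ωB97M-V/def2-TZVP on geometries from B3LYP-D3(BJ)/def2-SVP in the gas phase and a barrier is counted from the separated molecules. The blind forecast that the cyano-bearing carbon at terminal nitrogen path would have the lower barrier holds: the barrier in electronic energy above the separated molecules at ωB97M-V/def2-TZVP//B3LYP-D3(BJ)/def2-SVP in the gas phase on the cyano-bearing carbon at substituted nitrogen path, 25.5 kcal/mol, is higher than that on the cyano-bearing carbon at terminal nitrogen path, 21.8 kcal/mol. As for the size of the separation, the blind forecast of 4.0 kcal/mol for the gap by which the cyano-bearing carbon at terminal nitrogen path would lie below the other, both barriers taken in electronic energy above the separated molecules at ωB97M-V/def2-TZVP//B3LYP-D3(BJ)/def2-SVP in the gas phase, came out 0.3 kcal/mol too large, which counts as a hit.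

Set side by side, the barrier in electronic energy above the separated molecules at ωB97M-V/def2-TZVP//B3LYP-D3(BJ)/def2-SVP in the gas phase of the cyano-bearing carbon at terminal nitrogen path lies 3.7 kcal/mol below that of the cyano-bearing carbon at substituted nitrogen path. On these two barriers, the cyano-bearing carbon at terminal nitrogen path is favoured over the cyano-bearing carbon at substituted nitrogen path, of the paths computed. For the method that supplied the geometries, the barrier in electronic energy above the separated molecules at B3LYP-D3(BJ)/def2-SVP in the gas phase on the cyano-bearing carbon at substituted nitrogen path, 19.8 kcal/mol, is higher than that on the cyano-bearing carbon at terminal nitrogen path, 15.8 kcal/mol. Turning to the two ring products, the reaction energy in electronic energy between the separate, relaxed molecules of the two sides at ωB97M-V/def2-TZVP//B3LYP-D3(BJ)/def2-SVP in the gas phase on the cyano-bearing carbon at substituted nitrogen path, -21.2 kcal/mol, is higher than that on the cyano-bearing carbon at terminal nitrogen path, -23.1 kcal/mol.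

Now the transition states themselves, each with the five reacting atoms in a ring. For what comes next, the charges are IAO charges and the bond orders are of Wiberg's kind, in the IAO basis, at B3LYP-D3(BJ)/def2-SVP. The transition state is early in both paths, and the two paths are about the same in the mean share of their change in bond order that the two forming bonds have made and the synchronicity, all at the transition state.

That leaves the charges on the reacting atoms, starting with the two alkene carbons. The transition state of the cyano-bearing carbon at terminal nitrogen path shows C2 with a charge of 0.15 e at the transition state of the cyano-bearing carbon at terminal nitrogen path and C3 with a charge of -0.25 e. Its rival shows C2 with a charge of 0.10 e at the transition state of the cyano-bearing carbon at substituted nitrogen path and C3 with a charge of -0.18 e. On the terminal nitrogen, the charge on N9 at the transition state of the cyano-bearing carbon at terminal nitrogen path, -0.14 e, is more positive than that at the transition state of the cyano-bearing carbon at substituted nitrogen path, -0.19 e. On the aryl-bearing nitrogen, the charge on N7 at the transition state of the cyano-bearing carbon at substituted nitrogen path, -0.15 e, is more positive than that at the transition state of the cyano-bearing carbon at terminal nitrogen path, -0.19 e.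

How does the charge on N9 at the transition state go with the barrier in this pair?

In this pair the lower barrier in electronic energy above the separated molecules at ωB97M-V/def2-TZVP//B3LYP-D3(BJ)/def2-SVP in the gas phase goes with the less negative charge on N9 at the transition state.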